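`CO[C:2]1=[C:6](C)[CH2:7][S:5](=O)(=O)[CH2:4]1>>CO[C:2]([C:6](C)=[CH2:7])=[CH2:4].O=[S:5]=O`

`COC(=O)[C:2]1=[C:6](C)[CH2:7][S:5](=O)(=O)[CH2:4]1>>COC(=O)[C:2]([C:6](C)=[CH2:7])=[CH2:4].O=[S:5]=O`

Each of the two reactions drawn here, read from left to right, is a cheletropic loss of sulfur dioxide from a 3-sulfolene to a diene.

The single change between the two structures is the group on C2: a methoxy group, bound through its oxygen, in the methoxy member, and a methoxycarbonyl group, an ester bound through its carbonyl carbon, in the methoxycarbonyl member. Every other atom is common to both reactants. Each reactant is a five-membered ring of C2, C6, C7, S5 and C4, with two oxygen atoms on the sulfur S5, a double bond between C2 and C6, and a methyl group on C6. C4 and C7 are the two methylene carbons of the ring, and each is bonded to S5. In both reactions C7-S5 and C4-S5 break, and no new bond forms between separate fragments. As drawn, C7-C6 rises to a double bond, C2-C4 rises to a double bond, and C6-C2 drops to a single bond. The changed group stands on C2, an atom with no bond to S5, whose two ring bonds to carbon both change order; C2 is next to C4, one end of a breaking bond. S5 leaves with its two oxygen atoms as sulfur dioxide. The other product is an open-chain diene with methylene ends C4 and C7, still carrying the methyl group on C6 and the varied group on C2.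

The kind of energy and the medium stay the same throughout: electronic energy, in the gas phase; the energies at both levels rest on the geometries optimised at B3LYP-D3(BJ)/def2-SVP; the zero of both barriers is the reactant at its lowest located minimum; at 1.0 kcal/mol or less a gap counts as too close to call. At M06-2X/def2-TZVP, the methoxy member has a barrier of 29.6 kcal/mol and the methoxycarbonyl member one of 33.7 kcal/mol; the gap is 4.1 kcal/mol, and the lower barrier is the methoxy member's. At ωB97M-V/def2-TZVP one finds a barrier of 31.4 kcal/mol for the methoxy member and of 36.1 kcal/mol for the methoxycarbonyl member; the methoxy member's is the lower by 4.7 kcal/mol. Between M06-2X/def2-TZVP and ωB97M-V/def2-TZVP the two barriers move by +1.8 kcal/mol (the methoxy member) and +2.4 kcal/mol (the methoxycarbonyl member); with its sign, as the methoxycarbonyl member's barrier less the methoxy member's, the gap reads +4.1 kcal/mol and then +4.7 kcal/mol: a move of 0.6 kcal/mol. Over 397 counted pairs, made of 293 reactions of this class, the sizes of the moves have these medians: 2.1 kcal/mol for a barrier, 0.2 kcal/mol for a gap; for eight of ten gaps the move is 0.4 kcal/mol or less; among the 240 pairs with a called gap at M06-2X/def2-TZVP the order is the same at ωB97M-V/def2-TZVP for 227, the other way round for none and too close to call for 13; the count holds this pair too. If a further pair of this class is in question, the gap at M06-2X/def2-TZVP carries over to ωB97M-V/def2-TZVP as it is, within 0.4 kcal/mol in eight cases of ten; the barriers themselves move at least twice as far: 2.1 kcal/mol in the median against 0.2 kcal/mol; these numbers leave aside how near either level comes to the truth. Worked on this pair: a move of 0.6 kcal/mol, beyond the 0.4 kcal/mol that eight of ten keep; and the order stands: the lower barrier is the methoxy member's at M06-2X/def2-TZVP and at ωB97M-V/def2-TZVP.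

How often such an estimate holds was counted on some computed cases of the class; for further cases it may hold less often.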